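The reactant `C[B:5](C)[C@H:1]1[CH:4]=[CH:2][CH:9]=[C:8]1c1cccc(Cl)c1` has a ring of five carbons. C1 is the ring carbon with four single bonds: it carries a hydrogen and the dimethylboryl group, whose boron is B5. C1 has two ring neighbours. C4 carries a hydrogen and is doubly bonded to C2, and C8 carries the chlorophenyl group and is doubly bonded to C9. C2 and C9, each with its own hydrogen, are joined by a single bond.

Boron can move from C1 to either neighbour, and the two paths are named for where it goes. The shift away from the group is `C[B:5](C)[C@H:1]1[CH:4]=[CH:2][CH:9]=[C:8]1c1cccc(Cl)c1>>C[B:5](C)[C@@H:4]1[CH:1]=[C:8](c2cccc(Cl)c2)[CH:9]=[CH:2]1`. Here B5-C4 forms, B5-C1 breaks, C1-C8 rises to a double bond, C2-C9 rises to a double bond, C4-C2 drops to a single bond and C9-C8 drops to a single bond. Its product `C[B:5](C)[C@H:4]1[CH:2]=[CH:9][C:8](c2cccc(Cl)c2)=[CH:1]1` has boron on C4 and keeps the chlorophenyl group on a doubly bonded ring carbon. The shift onto the substituted carbon is `C[B:5](C)[C@@H:1]1[CH:4]=[CH:2][CH:9]=[C:8]1c1cccc(Cl)c1>>C[B:5](C)[C@:8]1(c2cccc(Cl)c2)[CH:1]=[CH:4][CH:2]=[CH:9]1`. Here B5-C8 forms, B5-C1 breaks, C1-C4 rises to a double bond, C9-C2 rises to a double bond, C8-C9 drops to a single bond and C2-C4 drops to a single bond. In its product `C[B:5](C)[C:8]1(c2cccc(Cl)c2)[CH:1]=[CH:4][CH:2]=[CH:9]1`, C8 has four single bonds and carries both boron and the chlorophenyl group. The same bond breaks on both paths, and the two differ in the bond that forms. The reactants drawn for the two paths are mirror images, but either enantiomer can take either path.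

From these structures the forecaster reasoned that the shift onto C8 would carry two penalties. It thought that C8 would become a quaternary centre bearing both the aryl ring and the boryl group. It expected the methyl groups on boron to come close to the aryl ring on the way there. It reasoned that C8 would leave the pi system, so that the aryl group would lose its conjugation. The forecaster reasoned that the shift to C4 would avoid both penalties because C4 would carry only a hydrogen and C8 would stay conjugated with the aryl group. The forecaster expected that the shift away from the group would have the lower barrier, and it guessed a definite size for the gap.

What follows is electronic energy at ωB97M-V/def2-TZVP on geometries from B3LYP-D3(BJ)/def2-SVP in the gas phase wherever nothing else is named, with each barrier counted from the reactant at its lowest located minimum. The blind forecast that the shift away from the group path would have the lower barrier holds: the barrier in electronic energy above the reactant at its lowest located minimum at ωB97M-V/def2-TZVP//B3LYP-D3(BJ)/def2-SVP in the gas phase on the shift onto the substituted carbon path, 7.5 kcal/mol, is higher than that on the shift away from the group path, 4.0 kcal/mol. Now the size of the separation. The blind forecast of 4.0 kcal/mol for the gap by which the shift away from the group path would lie below the other, both barriers taken in electronic energy above the reactant at its lowest located minimum at ωB97M-V/def2-TZVP//B3LYP-D3(BJ)/def2-SVP in the gas phase, came out 0.5 kcal/mol too large, which counts as a hit.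

In the calculation, the shift away from the group path is favoured over the shift onto the substituted carbon path, of the paths computed. Expressed as one gap, the barrier in electronic energy above the reactant at its lowest located minimum at ωB97M-V/def2-TZVP//B3LYP-D3(BJ)/def2-SVP in the gas phase of the shift onto the substituted carbon path lies 3.5 kcal/mol above that of the shift away from the group path.

Attention now moves to the bonds at the two transition states, and bond orders are Wiberg bond orders in the IAO basis, at B3LYP-D3(BJ)/def2-SVP. The two contacts of boron can be read one at a time. B5-C4 has made 61% of its change in bond order at the transition state of the shift away from the group path, while B5-C1 has made 52% of its change in bond order. That saddle point has a synchronicity of 0.92 at the transition state of the shift away from the group path. The second path has the same two kinds of bond, with C8 as the receiving carbon. B5-C8 has made 69% of its change in bond order at the transition state of the shift onto the substituted carbon path, while B5-C1 has made 61% of its change in bond order. Its saddle point has a synchronicity of 0.94 at the transition state of the shift onto the substituted carbon path.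

Set side by side, the mean share of their change in bond order that the two forming and breaking bonds have made at the transition state of the shift away from the group path, 57%, is smaller than that at the transition state of the shift onto the substituted carbon path, 65%. As for position along each path, the transition state of the shift away from the group path is central, and the transition state of the shift onto the substituted carbon path is late. On the timing of the two bonds, the synchronicity at the transition state of the shift away from the group path, 0.92, and that at the transition state of the shift onto the substituted carbon path, 0.94, are about the same.

The two sides of each shift can also be compared: the reaction energy in electronic energy between the separate, relaxed molecules of the two sides at ωB97M-V/def2-TZVP//B3LYP-D3(BJ)/def2-SVP in the gas phase on the shift away from the group path, 1.7 kcal/mol, is lower than that on the shift onto the substituted carbon path, 5.8 kcal/mol. One further pair of barriers remains: the barrier in electronic energy above the reactant at its lowest located minimum at B3LYP-D3(BJ)/def2-SVP in the gas phase on the shift onto the substituted carbon path, 9.7 kcal/mol, is higher than that on the shift away from the group path, 5.0 kcal/mol.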